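Take this step and read it from the left: `CC(C)C[c:2]1[n:11][n:6][cH:7][n:4][n:1]1.CO[C:3]#[CH:10]>>CO[C:3]1=[CH:10][C@@:2]2(CC(C)C)[N:11]=[N:6][C@@H:7]1[N:4]=[N:1]2`

Which bonds have to be made? C2-C10 and C7-C3, two new carbon-carbon bonds. And which have to be broken? As drawn, no bond is lost outright; everything else that changes is a bond order. Look at the partner on the left, `CC(C)C[c:2]1[n:11][n:6][cH:7][n:4][n:1]1`: a six-membered ring with four nitrogens, an alkyl chain on C2 and a hydrogen on C7. The other partner, `[CH:10]#[C:3]OC`, carries a methoxy group on C3 and a hydrogen on C10. What do you get when you join them? You get `CO[C:3]1=[CH:10][C@:2]2(CC(C)C)[N:1]=[N:4][C@H:7]1[N:6]=[N:11]2`, where C2 and C7 are linked by three bridges of two atoms each: C10 and C3, N11 and N6, N1 and N4. C10-C3 goes from a triple bond to a double bond. N1-N4 and N11-N6 each rise to a double bond, while C2-N1, C2-N11, N4-C7 and N6-C7 each drop to a single bond. As drawn, from left to right, this step is a Diels-Alder reaction of an azine with an alkyne.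

Where do the structures come from? The saddle point and the minima on both sides were optimised at B3LYP-D3(BJ)/def2-SVP in the gas phase, and every other level you meet here is a single point on those geometries. That leaves you with some open questions. How high is the barrier at the geometry's own level? What does each of the other levels give on the same structures? And how far does each barrier stand from the geometry's own?

For the energies, what follows is electronic energy at B3LYP-D3(BJ)/def2-SVP in the gas phase, with each barrier counted from the separated molecules, wherever nothing else is named. At the geometry's own level, the calculation finds a 12.8 kcal/mol barrier at B3LYP-D3(BJ)/def2-SVP in the gas phase, in electronic energy, above the separated molecules. Now keep the structures and change the level. The next single point brings a 19.2 kcal/mol barrier at B3LYP/6-31G(d)//B3LYP-D3(BJ)/def2-SVP in the gas phase, in electronic energy, above the separated molecules. Another functional and another basis set come next, with a 12.6 kcal/mol barrier at PBE0-D3(BJ)/def2-TZVP//B3LYP-D3(BJ)/def2-SVP in the gas phase, in electronic energy, above the separated molecules. The remaining level gives a 16.7 kcal/mol barrier at ωB97X-D/def2-SVP//B3LYP-D3(BJ)/def2-SVP in the gas phase, in electronic energy, above the separated molecules.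

What about the whole step, from the separate partners to the bridged product? The geometry's own level gives a -47.0 kcal/mol reaction energy at B3LYP-D3(BJ)/def2-SVP in the gas phase, in electronic energy, between the separate, relaxed molecules of the two sides. In the same order, the next level brings a -41.2 kcal/mol reaction energy at B3LYP/6-31G(d)//B3LYP-D3(BJ)/def2-SVP in the gas phase, in electronic energy, between the separate, relaxed molecules of the two sides. After that you find a -51.6 kcal/mol reaction energy at PBE0-D3(BJ)/def2-TZVP//B3LYP-D3(BJ)/def2-SVP in the gas phase, in electronic energy, between the separate, relaxed molecules of the two sides. The remaining level gives a -49.4 kcal/mol reaction energy at ωB97X-D/def2-SVP//B3LYP-D3(BJ)/def2-SVP in the gas phase, in electronic energy, between the separate, relaxed molecules of the two sides.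

So how far does each barrier stand from the geometry's own? Go through the levels once again, in the same order. In electronic energy in the gas phase, the change from B3LYP-D3(BJ)/def2-SVP to B3LYP/6-31G(d)//B3LYP-D3(BJ)/def2-SVP raises the barrier, counted from the separated molecules, by 6.4 kcal/mol. Now the next one: in electronic energy in the gas phase, the change from B3LYP-D3(BJ)/def2-SVP to PBE0-D3(BJ)/def2-TZVP//B3LYP-D3(BJ)/def2-SVP moves the barrier, counted from the separated molecules, by 0.2 kcal/mol: the two values count as about the same. And for the remaining level, in electronic energy in the gas phase, the change from B3LYP-D3(BJ)/def2-SVP to ωB97X-D/def2-SVP//B3LYP-D3(BJ)/def2-SVP raises the barrier, counted from the separated molecules, by 3.9 kcal/mol.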